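`CCC[C:8](=[O:7])/[CH:2]=[C:3](/C)[O:9][CH:1]=O`

A propyl group on C8, a methyl group on C3 and one hydrogen on each of C1 and C2 stand beside the reacting atoms of `CCC[C:8](=[O:7])/[CH:2]=[C:3](/C)[O:9][CH:1]=O>>CCC/[C:8]([O:7][CH:1]=O)=[CH:2]/[C:3](C)=[O:9]`.

The step drawn here, read from left to right, is a 1,5-shift of an acyl group between the two oxygens of an enol ester of a 1,3-dicarbonyl compound.

What is the reactant? In `CCC[C:8](=[O:7])/[CH:2]=[C:3](/C)[O:9][CH:1]=O` a chain of three carbons, C8, C2 and C3, has an oxygen at each end. C8 carries O7 as a doubly bound carbonyl oxygen, and it carries the propyl group as well. C2 links C8 to C3 and holds its hydrogen, and C2-C3 is drawn as a double bond. C3 carries the methyl group and, by a single bond, O9. This O9 is the enol oxygen of the ester. Its second bond goes to C1, the carbon of a formyl group, which holds one hydrogen and a carbonyl oxygen of its own. O7 has no bond to C1 as drawn.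

Which bonds change at the formyl carbon? One bond forms and one breaks: O7-C1 is the new bond, and O9-C1 is lost. C1 keeps its hydrogen and its own carbonyl oxygen, and that oxygen carries no label.

Which bonds change along the chain? C8-C2 rises to a double bond, and C2-C3 drops to a single bond. C3-O9 rises to a double bond, and O7-C8 drops to a single bond. The carbon skeleton stays as it is, with the propyl group on C8 and the methyl group on C3.

What is new in the product? `CCC/[C:8](=[CH:2]/[C:3](C)=[O:9])[O:7][CH:1]=O` holds its ester link at O7, now the enol oxygen on C8, and a ketone at C3, with O9 as its carbonyl oxygen.

Counted from the reactant at its lowest located minimum; in this class one molecule passes through the saddle point; all at B3LYP-D3(BJ)/def2-SVP in the gas phase, the geometries and harmonic frequencies too. Added here is the change in zero-point energy, the energy that a molecule's vibrations keep even at absolute zero. This reaction's barrier: 10.4 kcal/mol in electronic energy, 10.6 kcal/mol with zero-point energy; the correction is +0.2 kcal/mol. 213 reactions of the class are counted: their median correction is -0.5 kcal/mol, and four of five run from -0.9 kcal/mol to -0.3 kcal/mol. Among these reactions a correction of -0.5 kcal/mol brought the electronic barrier to the one with zero-point energy, within a margin of 0.4 kcal/mol, in at least four cases in five. What the median correction gives here, 9.9 kcal/mol, misses the computed 10.6 kcal/mol by 0.7 kcal/mol: outside the margin.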